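Where between reactants and product does the saddle point of this step lie? I start from the drawing: `O=C(C(F)(F)F)/[CH:4]=[S+:8]/[O-:7].CC(C)(C)[C:3]#[CH:1]>>CC(C)(C)[C:3]1=[CH:1][C@@H:4](C(=O)C(F)(F)F)[S:8][O:7]1`. As drawn, from left to right, this step is a 1,3-dipolar cycloaddition of a sulfine (a thiocarbonyl oxide) to an alkyne. This sulfine has two forms, and this step starts from the one with the larger group on carbon across from the oxygen; its barrier and reaction energy count from that form alone. Partner A is `O=C(/[CH:4]=[S+:8]/[O-:7])C(F)(F)F`, which bears C4, O7 and S8, and partner B is `[CH:1]#[C:3]C(C)(C)C`, which bears C1 and C3.

I read the product ring. It has five atoms: C3, C1, C4, S8 and O7. Two bonds form, C4-C1 and O7-C3. C4-S8 drops to a single bond. C1-C3 is drawn triple in partner B and double in the product.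

Now the neighbours. C4 carries one hydrogen and a carbonyl group bearing a trifluoromethyl group. C3 carries the tert-butyl group, and C1 carries a hydrogen. S8 has the formal positive charge and O7 the formal negative one.

I fix my terms before going on: the charges are IAO charges and the bond orders are of Wiberg's kind, in the IAO basis, at B3LYP-D3(BJ)/def2-SVP. Now my questions. How long are the new bonds at the saddle point? How far has each one come? What happens to the bonds already there? What does it cost to bend each partner? How high is the climb, and where does it end?

Lengths come next. The reacting atoms form a ring of five atoms at the transition state. The carbonyl group on C4 is s-cis, with its oxygen on the same side of its bond to C4 as the double bond C4-S8. The optimised structure has C4-C1 at 2.15 Å and O7-C3 at 2.26 Å at the transition state. The product end has a C4-C1 distance of 1.52 Å at the product end of the path and an O7-C3 distance of 1.36 Å.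

Now the bond orders. For the new bonds, the saddle point holds C4-C1 with a bond order of 0.37 at the transition state and O7-C3 with a bond order of 0.26. C4-C1 stands at 37% of its change in bond order, and O7-C3 stands at 24% of its change in bond order. The two forming bonds have made 31% of their change in bond order on average. The bonds already in place stand at C4-S8 with a bond order of 1.26, C1-C3 with a bond order of 2.45 and S8-O7 with a bond order of 1.19. The saddle point is early. Along the path the bonds change in one stage.

I turn to energies. Unless something else is named, barriers are counted from the separated molecules and given in electronic energy, in the gas phase, at ωB97M-V/def2-TZVP//B3LYP-D3(BJ)/def2-SVP. What does the bending cost? The electronic distortion energy of partner A at B3LYP-D3(BJ)/def2-SVP in the gas phase, 12.5 kcal/mol, is larger than that of partner B, 10.8 kcal/mol. Against that cost I set an electronic interaction energy of -15.3 kcal/mol between the two distorted partners at the transition state at B3LYP-D3(BJ)/def2-SVP in the gas phase.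

How high is the climb? The calculation gives a barrier of 20.2 kcal/mol in electronic energy above the separated molecules at ωB97M-V/def2-TZVP//B3LYP-D3(BJ)/def2-SVP in the gas phase. Beside it stands a barrier of 8.1 kcal/mol in electronic energy above the separated molecules at B3LYP-D3(BJ)/def2-SVP in the gas phase.

Where does the step end? It closes with a -55.6 kcal/mol reaction energy in electronic energy between the separate, relaxed molecules of the two sides at ωB97M-V/def2-TZVP//B3LYP-D3(BJ)/def2-SVP in the gas phase.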